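Student: In `C=C(C)[C:2](O)([C-:3]=[NH2+:1])[CH2:9]O>>C=C(C)/[C:2](O)=[C:3](\[NH2:1])[CH2:9]O`, of the three places along the path, is the carbon between the iminium nitrogen and the carbinol carbon at its most negative at the transition state?

Tutor: Start from the drawing. The reactant `C=C(C)[C:2](O)([C-:3]=[NH2+:1])[CH2:9]O` has a quaternary carbon that bears an isopropenyl group, a hydroxyl group, a hydroxymethyl group and a formally anionic carbon doubly bonded to a cationic nitrogen. The product `C=C(C)/[C:2](O)=[C:3](\[NH2:1])[CH2:9]O` is an enol whose second alkene carbon holds the amino group and the hydroxymethyl group. The hydroxymethyl group migrates to the neighbouring carbon: C9-C3 forms and C9-C2 breaks.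

The IAO charges on the labelled atoms, at B3LYP-D3(BJ)/def2-SVP, in e, each at the reactant end of the path, at the transition state and at the product end: N1 -0.32, -0.45, -0.51; C3 -0.17, -0.28, 0.01; C9 -0.04, -0.01, -0.02; C2 0.18, 0.25, 0.14.

C3 is the carbon you asked about, drawn with the formal negative charge in the reactant and as an alkene carbon in the product, and C3 is more negative at the transition state than at either end of the path: by 0.11 e than at the reactant end, by 0.29 e than at the product end. N1 is its neighbour, drawn as the cationic nitrogen with two hydrogens and then as the amino nitrogen of the product, and among the labelled atoms N1 has become more negative by 0.13 e on the way to the transition state, more than any other.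

Once more in the order reactant end of the path, transition state, product end, the bonds that change have these Wiberg orders (IAO basis, at B3LYP-D3(BJ)/def2-SVP): C9-C3 0.02, 0.41, 1.00; C9-C2 0.92, 0.34, 0.01; C3-N1 1.69, 1.20, 1.08; C2-C3 1.01, 1.36, 1.66.

C9 is the methylene carbon of the hydroxymethyl group, and with C2 and C3 it closes the three-membered ring of the transition state; the calculation finds that at the transition state C9-C2, which breaks, has gone through 64% of its change in bond order, the most among the bonds that form or break, and C9-C3, which forms, through 40%, the least. Over the bonds that form or break (C9-C3 and C9-C2), and not over those that only change their order, the synchronicity at the transition state comes to 0.77; at 1 all of them would have gone through the same share of their change in bond order.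

Added up over the changing bonds that end at one atom, the Wiberg orders at the reactant end of the path, at the transition state and at the product end come to: C3 (C9-C3, C3-N1 and C2-C3): 2.72, 2.97, 3.74, at the transition state neither lowest nor highest by as much as 0.10. Lowest at the transition state, by 0.10 or more against both ends, in 95, neither lowest nor highest by that much in 5, highest in 0: that is how the sum of the orders of an atom's changing bonds stands in every 100 labelled atoms, in the steps computed for this set as this one was, that have two or more such bonds and are more negative at the transition state than at either end of the path; C3 is among the 5 in which it is neither.

For the migration of the hydroxymethyl group from C2 to C3 the computed path has a barrier of 32.0 kcal/mol in electronic energy above the minimum at the reactant end of the path at ωB97M-V/def2-TZVP//B3LYP-D3(BJ)/def2-SVP in the gas phase.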